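`N#Cc1ccc([C@H:7]2[CH:2]=[C:4](C(F)(F)F)[O:1]2)cc1`

A: Take O1-C7 in `N#Cc1ccc([C@H:7]2[CH:2]=[C:4](C(F)(F)F)[O:1]2)cc1>>N#Cc1ccc(/[CH:7]=[CH:2]/[C:4](C(F)(F)F)=[O:1])cc1`: this is the bond that breaks, and as drawn no new bond forms.

B: What happens to the other bonds around the ring?

A: C4-C2 drops to a single bond, while O1-C4 and C2-C7 each rise to a double bond. The reactant holds a four-membered ring.

B: Which groups sit on the reacting atoms?

A: C7 carries the benzene ring with its cyano group, and C4 carries the trifluoromethyl group.

The step drawn here, read from left to right, is a four-electron ring opening of a 2H-oxete.

B: How long is O1-C7 at the saddle point?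

A: The path starts with an O1-C7 distance of 1.48 Å at the reactant end of the path, and the optimised saddle point has an O1-C7 distance of 1.98 Å at the transition state.

B: How far has each bond come there?

A: By bond order is meant the Wiberg bond order in the IAO basis, by charge the IAO charge, at B3LYP-D3(BJ)/def2-SVP. Around O1 the calculation has O1-C7 with a bond order of 0.49 at the transition state and O1-C4 with a bond order of 1.33. Along the carbon chain, the same structure holds C2-C7 with a bond order of 1.16 and C4-C2 with a bond order of 1.54. O1-C7 stands at 49% of its change in bond order.

B: Where does that place the saddle point between the two ends, and does the path have separate stages?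

A: The saddle point is central. As for the stages, along the path the bonds change in one stage.

B: Does charge gather on the two atoms of the breaking bond?

A: For O1 the calculation has -0.36 e on O1 at the reactant end of the path and -0.42 e on O1 at the transition state. For C7 the values are 0.11 e on C7 at the reactant end of the path and 0.09 e on C7 at the transition state.

B: How high is the climb?

A: Unless something else is named, an energy here is a free energy (harmonic, 1 M) at ωB97M-V/def2-TZVP on geometries from B3LYP-D3(BJ)/def2-SVP in the gas phase, and a barrier is counted from the reactant at its lowest located minimum. For this ring opening, the calculation arrives at a 20.2 kcal/mol barrier in free energy (harmonic, 1 M) above the reactant at its lowest located minimum at ωB97M-V/def2-TZVP//B3LYP-D3(BJ)/def2-SVP in the gas phase.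

B: Where does the step end?

A: With the open enone chain of `N#Cc1ccc(/C=C/C(=O)C(F)(F)F)cc1` in hand, the step ends with a reaction energy in free energy (harmonic, 1 M) between the separate, relaxed molecules of the two sides at ωB97M-V/def2-TZVP//B3LYP-D3(BJ)/def2-SVP in the gas phase that comes to -27.7 kcal/mol.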